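Take your seat and read this reaction with me from left to right: `C/[N+:9]([CH2-:1])=[CH:5]\[C:7](C)=O.C/[CH:4]=[CH:2]\CC#N>>C[N:9]1[CH2:1][C@H:4](C)[C@H:2](CC#N)[C@@H:5]1[C:7](C)=O`.

Seeing only these structures, the forecaster thought that the two carbon ends of the left-hand molecule were unlike. As drawn, from left to right, this step is a 1,3-dipolar cycloaddition of an azomethine ylide to an alkene. Partner A is `[CH2-:1]/[N+:9](C)=[CH:5]/[C:7](C)=O`, which bears C1, C5, C7 and N9, and partner B is `C/[CH:4]=[CH:2]\CC#N`, which bears C2 and C4.

Let us read off the atoms together. C1 is a bare methylene end joined to N9. C5 is joined to N9 by the double bond, and it bears the acetyl group through C7. In partner B, C4 bears a methyl group and C2 bears a cyanomethyl arm. The bonds that form are C5-C2 and C1-C4, and C2-C4 and C5-N9 each drop to a single bond. The product as drawn holds a five-membered ring with one nitrogen atom in it.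

What did the forecaster make of partner A? It reasoned that C1 would carry the nucleophilic character of the dipole. It thought that the acetyl group would draw charge from C5 onto the carbonyl oxygen, and that C5 would be the less reactive end.

And partner B? The forecaster judged that an alkene with only alkyl-type groups would be neither strongly electron-poor nor strongly polarized. It reasoned that the methylene would insulate the cyano group from the double bond, so that only a mild inductive pull would remain.

Where does that lead for the barrier? With no conjugating acceptor on the alkene, the orbital match should be weaker than with an enone-type partner. The barrier should stand above those of activated alkenes, though the reactive ylide should temper it.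

What of the two new bonds? The forecaster expected C1-C4 to be the shorter contact at the transition state and C5-C2 the longer one. And where on the path should that saddle point sit? The forecaster concluded that an unactivated alkene and partly formed bonds would put the transition state in a central position, midway between the two ends.

Now open the calculation, and begin at the bond on C5. The optimised saddle point has C5-C2 at 2.53 Å at the transition state. The forecast of 2.55 Å for C5-C2 is 0.02 Å longer than the calculated value and counts as a hit.

Now the side of C1, where the optimised structure has C1-C4 at 2.21 Å. The forecast of 2.15 Å for C1-C4 is 0.06 Å shorter than the calculated value and counts as a hit.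

You need a scale for those distances, so look at where the path ends. There you find C5-C2 at 1.56 Å at the product end of the path and C1-C4 at 1.57 Å.

How far have the bonds come, then? The bond orders are of Wiberg's kind, in the IAO basis and the charges are IAO charges, at B3LYP-D3(BJ)/def2-SVP. On that footing the transition state holds C5-C2 with a bond order of 0.23 at the transition state and C1-C4 with a bond order of 0.36. Inside the partners you meet C2-C4 with a bond order of 1.55, C1-N9 with a bond order of 1.35 and C5-C7 with a bond order of 1.18. Counted as progress, C5-C2 has made 24% of its change in bond order, and C1-C4 has made 37% of its change in bond order. The two forming bonds have made 31% of their change in bond order on average, and the pair comes with a synchronicity of 0.79 at the transition state.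

Where on the path does that put you? The blind forecast that the transition state would be central does not hold: the transition state is early.

Has charge crossed between the partners at that point? Partner A has given up 0.08 e of charge at the transition state, and partner B has taken up 0.08 e of charge at the transition state.

Time to turn to energies: here the level is ωB97M-V/def2-TZVP//B3LYP-D3(BJ)/def2-SVP in the gas phase, energies are told in electronic energy and a barrier is measured from the complex of the two partners, save where something else is named. The transition state computed for this step is the endo one; the exo one lies lower in energy.

Look at the frontier orbitals of each molecule in turn. Partner A has the HOMO of partner A at -5.2 eV at B3LYP-D3(BJ)/def2-SVP and the LUMO of partner A at -1.5 eV at B3LYP-D3(BJ)/def2-SVP. Partner B has the HOMO of partner B at -7.4 eV at B3LYP-D3(BJ)/def2-SVP and the LUMO of partner B at -0.2 eV at B3LYP-D3(BJ)/def2-SVP. Which pairing lies closer? The gap from the HOMO of partner B to the LUMO of partner A at B3LYP-D3(BJ)/def2-SVP, 5.9 eV, is larger than the gap from the HOMO of partner A to the LUMO of partner B at B3LYP-D3(BJ)/def2-SVP, 5.0 eV.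

What does it cost to bend the molecules into shape? The account opens with 10.2 kcal/mol of electronic energy to distort partner A into its transition-state shape at B3LYP-D3(BJ)/def2-SVP in the gas phase. Its second entry is 8.3 kcal/mol of electronic energy to distort partner B into its transition-state shape at B3LYP-D3(BJ)/def2-SVP in the gas phase. Next comes an electronic interaction energy of -18.6 kcal/mol between the two distorted partners at the transition state at B3LYP-D3(BJ)/def2-SVP in the gas phase.

And the step as a whole, from one end to the other? It carries a reaction energy of -44.0 kcal/mol in electronic energy between the minima at the two ends of the path at ωB97M-V/def2-TZVP//B3LYP-D3(BJ)/def2-SVP in the gas phase.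

That leaves the question you have been waiting for: how high is the climb? The calculation gives a barrier of 12.2 kcal/mol in electronic energy above the complex of the two partners at ωB97M-V/def2-TZVP//B3LYP-D3(BJ)/def2-SVP in the gas phase. The blind forecast of 18.0 kcal/mol for the barrier in electronic energy above the complex of the two partners at ωB97M-V/def2-TZVP//B3LYP-D3(BJ)/def2-SVP in the gas phase lies 5.8 kcal/mol over the calculated value.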